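How high is the barrier between this aryl radical and its new ring? We write the step on the board: `COc1c(OC)c(cc(c1)C(=O)C(c1[c:8]c(N(C(C)=O)C[CH:7]=[CH2:2])c(cc1)OC)=O)OC>>C(C(c1cc(OC)c(c(c1)OC)OC)=O)(=O)c1ccc(c2[c:8]1[C@@H:7](CN2C(=O)C)[CH2:2])OC`. Read left to right, the step is a five-membered ring closure by an aryl radical onto an allyl group.

We begin with what the drawing tells us. C8 is the radical carbon, and it sits in the ring that carries the methoxy group. One neighbour of C8 bears the nitrogen, which holds the acetyl group and the allyl chain. The other neighbour bears the diketone bridge to the trimethoxyphenyl ring. C7 is the inner carbon of the double bond, joined to the methylene carbon on nitrogen, and C2 is the terminal carbon. C7-C8 forms, and C2-C7 turns into a single bond. In the product, the radical centre is on C2, a methylene end.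

Now we have our questions. How far apart are C7 and C8 in the transition structure? And how much has the double bond stretched there? The optimised transition state has a C7-C8 length of 2.33 Å at the saddle point and C2-C7 at 1.35 Å at the transition state. For comparison, the drawn double bond has C2-C7 at 1.32 Å at the path's reactant end. The closed ring has C7-C8 measuring 1.52 Å at the product end and C2-C7 at 1.49 Å at the path's end.

What about the energies? For these, values are gas-phase electronic energy, counted from the reactant-side minimum. A neural network potential named OrbMol v2 produced both geometries and energies. The ring closure faces a barrier that comes to 2.4 kcal/mol. And where does the step finish? The ring closure has a reaction energy that comes to -31.7 kcal/mol between the path's two minima. The path began from a single starting conformer. The potential stands in for ωB97M-V/def2-TZVPD.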